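What happens to the atoms of this step, from one drawn structure to the other?

Begin with the ring of atoms in which the bonds change: at the saddle point of the step `[H]/N=[C:8](/N)[NH:3][CH:5]=[O:4]>>[H]/N=[C:8](/N)[O:4]/[CH:5]=[N:3]/[H]`, the reacting atoms C8, N3, C5 and O4 form a ring of four atoms. The class of this step gathers steps that start from one molecule, drawn from two public data sets and recomputed at one level, in each of which, as here, a carbon-oxygen bond forms, a carbon-nitrogen bond breaks, a carbon-nitrogen single bond becomes a double bond and a carbon-oxygen double bond becomes a single bond. Membership goes by the changing bonds and by which of them share an atom, not by what else the molecule bears; the largest member has 10 non-hydrogen atoms.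

The reactant, `[H]/N=[C:8](/N)[NH:3][CH:5]=[O:4]`, is a molecule of six non-hydrogen atoms, neutral as drawn. C8 is a carbon bonded to three nitrogens: a doubly bonded imino nitrogen with one hydrogen, an amino nitrogen with two hydrogens, and N3. N3 bears one hydrogen and links C8 to C5. C5 bears one hydrogen and is doubly bonded to O4, and these two atoms are the formyl group on N3. O4 is a terminal atom, bonded to C5 alone.

In the step, the new bond C8-O4 forms and N3-C8 breaks. N3-C5 rises to a double bond, and C5-O4 drops to a single bond. The product, `[H]/N=[C:8](/N)[O:4]/[CH:5]=[N:3]/[H]`, is an isomer of the reactant: O4 now bridges C8 and C5, and N3 is a terminal imine nitrogen, bonded to C5 alone and bearing its one hydrogen.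

B3LYP-D3(BJ)/def2-SVP for energies, geometries and harmonic frequencies alike, an ideal gas at 298.15 K and 1 atm; in this class one molecule passes through the saddle point, and barriers count from the minimum at the reactant end of the path. The Gibbs free energy of activation is the electronic barrier plus the changes in zero-point energy and thermal enthalpy, plus the entropy term, which is minus the temperature times the change in entropy. The electronic barrier of this step, 56.0 kcal/mol, becomes 54.0 kcal/mol in free energy: the correction amounts to -2.0 kcal/mol. Counted over 111 of the class's steps, the correction has a median of -2.3 kcal/mol; the middle four fifths reach from -3.1 kcal/mol to -1.1 kcal/mol; the step told here lies inside that range. For a further step of the class: its electronic barrier less 2.3 kcal/mol, margin 1.2 kcal/mol: enough in at least four of five counted steps. On this step the rule predicts 53.7 kcal/mol, the calculation finds 54.0 kcal/mol, 0.3 kcal/mol away, inside the margin.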